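To make and break in `C[CH:5]=[CH2:4].[H]/N=[CH:3]\[CH:8](C)C>>C[C:8](C)=[C:3]=N.C[CH2:5][CH3:4]`: C5-H8 and C4-H3 form, H8-C8 and H3-C3 break. A class means here the same pattern of bonds that form, break or change their order, between the same elements; its members are steps of two public data sets, computed anew.

Note to self on the molecules. The alkene is propene, `[CH2:4]=[CH:5]C`, three carbons. C5 is its inner alkene carbon, carrying a methyl group and one hydrogen; C4 is the methylene end, carrying two hydrogens. C5 and C4 share the double bond. The other molecule is an imine, `[H]/N=[CH:3]\[CH:8](C)C`, with four carbons. C3 is the imine carbon: it has a double bond to a nitrogen that keeps its own hydrogen, it carries H3, and it has a single bond to C8. C8 carries H8 and two methyl groups, and H8 is the one hydrogen on it. Both molecules are neutral, with no formal charge on any atom.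

What has to happen: H8 leaves C8 and ends on C5, and H3 leaves C3 and ends on C4. The imine gives up its two hydrogens from neighbouring carbons, C8 and C3, and the alkene takes them on its two neighbouring carbons, C5 and C4. The three methyl groups and the nitrogen-hydrogen bond stay as drawn. At the saddle point the reacting atoms form a ring of six atoms: C5, H8, C8, C3, H3, C4.

In the products, C8-C3 rises to a double bond and C5-C4 drops to a single bond. C3 now bears two double bonds, one to C8 and one to nitrogen, and no hydrogen: `CC(C)=C=N` is a ketenimine. The alkene has become propane, `CCC`.

The geometries come from B3LYP-D3(BJ)/def2-SVP; the barriers, electronic energies in the gas phase, count from the separated molecules. This step's barrier reads 57.6 kcal/mol at B3LYP/def2-SVP and 52.0 kcal/mol at B3LYP-D3(BJ)/def2-SVP, a move by -5.6 kcal/mol. The class's own record, 71 steps computed alike: a median move of -5.7 kcal/mol, eight of ten from -6.9 kcal/mol to -4.7 kcal/mol: this step lies inside that span. In eight of ten or more of these steps the class's median, added to the barrier at B3LYP/def2-SVP, gave the barrier at B3LYP-D3(BJ)/def2-SVP to within 1.2 kcal/mol: on a next step of the class computed alike allow for that much. This step's own sum, 51.9 kcal/mol, misses its barrier at B3LYP-D3(BJ)/def2-SVP by 0.1 kcal/mol: within the allowance; with nothing added the two barriers lie 5.6 kcal/mol apart; this step is one of the 71 steps counted.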